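Bonds to make in `N#CC[C:7]#[N+:5][S-:3].C/[CH:2]=[N:8]/c1ccc(Cl)cc1>>C[C@@H:2]1[C:7](CC#N)=[N:5][S:3][N:8]1c1ccc(Cl)cc1`: C7-C2 and S3-N8, two new bonds. C2-N8 drops to a single bond. C7-N5 is drawn triple on the left and double on the right. Reading the left partner: a three-atom chain C7, N5, S3, with the formal plus on N5, the formal minus on S3 and a cyanomethyl arm on C7. Reading the right partner: an imine, with C2 carrying a methyl group and a hydrogen, and N8 carrying the chlorophenyl ring. Both ends of the chain go to the imine, C7 to C2 and S3 to N8, so a ring closes. The product carries a five-membered ring.

The step drawn here, read from left to right, is a 1,3-dipolar cycloaddition of a nitrile sulfide to an imine. This way round is computed here as a rival to the other one; whether partners of these two kinds take it in an experiment is not said here.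

Open questions for later me: how high is the barrier of this step, how far does that number move between levels on fixed geometries, and where does the step end up? One saddle point can be quoted as several numbers, all of them correct, so the convention comes first. Barriers are counted from the separated molecules; unless something else is named they are given in electronic energy, in the gas phase, at ωB97M-V/def2-TZVP//B3LYP-D3(BJ)/def2-SVP. The calculation places this saddle point at a barrier in electronic energy above the separated molecules at ωB97M-V/def2-TZVP//B3LYP-D3(BJ)/def2-SVP in the gas phase that comes to 13.2 kcal/mol.

Now hold the geometries and swap the level. With the saddle point and the minima on both sides kept as optimised at B3LYP-D3(BJ)/def2-SVP, the barrier in electronic energy above the separated molecules in the gas phase comes to 5.9 kcal/mol at B3LYP-D3(BJ)/def2-SVP, 6.3 kcal/mol at B3LYP-D3(BJ)/6-31G(d), 5.8 kcal/mol at PBE0-D3(BJ)/def2-SVP, 8.3 kcal/mol at PBE0-D3(BJ)/def2-TZVP and 13.2 kcal/mol at ωB97M-V/def2-TZVP. Note to self: the reference for the shifts is the level the geometries came from, so each comparison starts there. Staying with the same functional, set against B3LYP-D3(BJ)/def2-SVP, B3LYP-D3(BJ)/6-31G(d)//B3LYP-D3(BJ)/def2-SVP moves the barrier, counted from the separated molecules, by 0.4 kcal/mol, which counts as about the same, both in electronic energy in the gas phase. With a different functional, set against B3LYP-D3(BJ)/def2-SVP, PBE0-D3(BJ)/def2-SVP//B3LYP-D3(BJ)/def2-SVP moves the barrier, counted from the separated molecules, by 0.1 kcal/mol, which counts as about the same, both in electronic energy in the gas phase. For the third comparison, set against B3LYP-D3(BJ)/def2-SVP, PBE0-D3(BJ)/def2-TZVP//B3LYP-D3(BJ)/def2-SVP raises the barrier, counted from the separated molecules, by 2.4 kcal/mol, both in electronic energy in the gas phase.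

Last question, the far end of the path, with the ring closed. The geometry's own level finds a reaction energy of -19.1 kcal/mol in electronic energy between the minima at the two ends of the path at B3LYP-D3(BJ)/def2-SVP in the gas phase. The step ends with a reaction energy of -31.0 kcal/mol in electronic energy between the minima at the two ends of the path at ωB97M-V/def2-TZVP//B3LYP-D3(BJ)/def2-SVP in the gas phase.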